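Let us start with what the drawing gives us. The reactant `c1c[nH:5][cH:2][c:7]1[OH:1]` is a five-membered ring with one nitrogen, N5, which carries a hydrogen. C2 sits between N5 and C7 and bears a hydrogen. C7 bears the hydroxyl group through O1. The product `C1=[C-:7][C@H:2]([OH:1])[NH:5][CH+]1` keeps the ring, but the hydroxyl group now stands on C2, which has four single bonds. C7 is drawn with a negative formal charge, and the carbon on the other side of N5 is drawn with a positive one. So O1-C7 breaks and O1-C2 forms, and O1, C2 and C7 make up a ring of three atoms at the transition state.

What would one expect from this alone? The forecaster pictured the oxygen sliding over the ring bond while held by both carbons at once. It reasoned that such a bridge couples the two bond changes, so that neither should run ahead of the other. For the same reason it expected a single continuous motion with no hidden intermediate. The forecaster judged that the product should lie very high, since the ring would give up its cyclic stabilisation and the separated charges would go unscreened. It inferred that the transition state should look like that product and would therefore be late. The forecaster thought that the barrier should exceed those two penalties combined.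

Now we walk the path. Two conventions before anything else: energies are given in electronic energy at B3LYP-D3(BJ)/def2-SVP in the gas phase, unless something else is named, and a barrier is counted from the minimum at the reactant end of the path, and the bond orders are of Wiberg's kind, in the IAO basis.

We look at the triangle where the bond changes set in, asking where the oxygen stands relative to its two carbons. The calculation gives this much: 2% into the stretch of the path in which the bonds change, the electronic energy at B3LYP-D3(BJ)/def2-SVP in the gas phase stands at 62.8 kcal/mol above the minimum at the reactant end of the path; O1-C2 is 2.13 Å long (bond order 0.07), O1-C7 is 1.48 Å long (0.94).

Next we ask where the top lies. According to the calculation, the transition state comes at 45% of the stretch of the path in which the bonds change. The climb comes out as a 96.3 kcal/mol barrier in electronic energy above the minimum at the reactant end of the path at B3LYP-D3(BJ)/def2-SVP in the gas phase. On the same geometries, the second level gives a 90.9 kcal/mol barrier in electronic energy above the minimum at the reactant end of the path at ωB97M-V/def2-TZVP//B3LYP-D3(BJ)/def2-SVP in the gas phase. On the height: the blind forecast of 72.0 kcal/mol for the barrier in electronic energy above the minimum at the reactant end of the path at B3LYP-D3(BJ)/def2-SVP in the gas phase came out 24.3 kcal/mol too low. On the place of the top: the blind forecast that the transition state would be late does not hold: judged by how far the bond changes have come, the transition state is central.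

How do the two bonds to oxygen share the stretch? For the forming bond, the calculation finds that O1-C2 reaches half of its change at 44% of the stretch of the path in which the bonds change. For the breaking bond, O1-C7 reaches half of its change at 50% of that stretch. On the sequence: the blind forecast that the two bonds would change together along the path has the numbers leaning against it: they put the forming bond O1-C2 ahead, though not by enough on every measure for a firm call.

Now we go to the far end of the stretch and look at the same triangle again, with the oxygen on its new carbon. There the calculation shows that 100% into the stretch of the path in which the bonds change, the electronic energy at B3LYP-D3(BJ)/def2-SVP in the gas phase stands at 72.9 kcal/mol above the minimum at the reactant end of the path; O1-C2 is 1.42 Å long (bond order 0.96), O1-C7 is 2.24 Å long (0.10).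

That leaves the form of the path as a whole: the blind forecast that the path would run in one stage holds: the path has a single stage.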